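The moving part of `c1(ccc(C[O:9][c:10]2[c:3]([c:2]([nH]n2)[CH3:7])-[c:1]2[cH:6]n(c3ccc[cH:5][c:8]32)C(=O)C)cc1)OC` is the single bond C3-C1, which joins a pyrazole ring at C3 to an indole ring at C1. A methoxybenzyl group hangs from the ether oxygen O9, and an acetyl group sits on the indole nitrogen. The motion is the passage of two linked aromatic rings through a common plane. Next to the axis, C8 belongs to a fused ring, C6 bears a hydrogen, C10 bears an ether oxygen and C2 bears a methyl group. Going through the plane brings C10 past C6 and C2 past C8. A neural network potential named OrbMol v2 produced the coordinates and energies.

A forecaster, given only the drawing and the motion, began with the shape of the joined rings, whose outer bonds splay widely and ought to make the contacts beside the bond gentler than in a biphenyl. It judged that the flat form paired the worst contacts on one side, with the methyl group on C2 pointing into the fused benzene edge at C8 and directly at H5, and it took this contact to dominate the barrier. On the other side it saw the ether oxygen on C10 facing C6 and H6, a contact it thought small and probably mildly attractive, because the acetyl group on the indole nitrogen made H6 more acidic and able to lean towards the oxygen lone pairs. It supposed that the benzyl group turned away from the indole and added little strain, while the remote acetyl group simply stayed conjugated with its nitrogen. Conjugation between the electron-rich rings favoured flatness a little, it reasoned, but the methyl group and H5 forced a substantial twist at the minimum, slightly less than in a true ortho-substituted biphenyl. At the flat transition state it pictured relief from the exocyclic bonds bending apart, from the angle opening at C2 and C8, and from the methyl group turning until its hydrogens straddled H5, with conjugation repaying a little. It therefore committed to a moderate barrier, far from any lasting hold on the axis.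

The calculation is best read with the geometry first. In the form it leaves the twist of one ring against the other is about 45°, at the saddle point 0°, in the form it reaches about 45°. The guess for the twist at the start, 50°, lay about 5° too wide. At the saddle point the dihedral angle C10-C3-C1-C8 comes to 180°. In the form it leaves C3-C1 is 1.46 Å, at the saddle point 1.47 Å, in the form it reaches 1.46 Å. The angle C3-C1-C8 is 128° in the form it leaves, 132° at the saddle and 127° in the form it reaches. The contacts the forecaster weighed come next. Where C10 passes C6, the nearest approach is O9···H6 at 2.16 Å, and where C2 passes C8, the nearest approach is H7···H5 at 2.06 Å. The zero is the first minimum, with gas-phase electronic energy, if nothing else is said. The turn takes a climb of 4.1 kcal/mol in electronic energy to the saddle point, and it carries a free energy barrier of 5.9 kcal/mol at 298 K (low modes treated after Grimme). One initial conformer underlies the barrier. The end lies at 0.4 kcal/mol in electronic energy against the start, which counts as level, and the free energy of the step at 298 K comes to 0.2 kcal/mol. The potential aims to copy ωB97M-V in def2-TZVPD. On the barrier in electronic energy the forecaster offered 8.5 kcal/mol, which is 4.4 kcal/mol too high. Only this passage was computed, not the one that brings C10 past C8.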